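How much does the barrier of this step differ from one level of theory to another?

Take the bonds in `CC(C)/[N:7]=[C:8](\C)[N-:1][N+:9]#[C:6]C1CCC1>>CC(C)[n:7]1[c:8](C)[n:1][n:9][c:6]1C1CCC1`: C6-N7 has to be made, and no bond is drawn as breaking. In the reactant C6-N9 is drawn as a triple bond, C8-N7 as a double bond and N1-C8 as a single bond; in the product each of these stands in the ring. N1 carries the formal negative charge and N9 the formal positive one, and the product is neutral. N7 bears the isopropyl group, C8 a methyl group and C6 the cyclobutyl group. The product is drawn with a five-membered ring. As drawn, from left to right, this step is a ring closure of an N-imidoyl nitrile imine to a 4H-1,2,4-triazole.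

Your question needs one set of structures to start from. The saddle point and the minima on both sides were optimised at B3LYP-D3(BJ)/def2-SVP in the gas phase, and every other level is a single point on those structures. How high is the saddle point above the reactant at the geometry's own level? What does each single point give for it? And how far does each of them stand from that first value?

Unless something else is named, an energy here is an electronic energy at B3LYP-D3(BJ)/def2-SVP in the gas phase and a barrier is counted from the reactant at its lowest located minimum. On that footing the step has a barrier of 3.0 kcal/mol in electronic energy above the reactant at its lowest located minimum at B3LYP-D3(BJ)/def2-SVP in the gas phase. The first single point gives a barrier of 4.6 kcal/mol in electronic energy above the reactant at its lowest located minimum at B3LYP/6-31G(d)//B3LYP-D3(BJ)/def2-SVP in the gas phase. Next comes a barrier of 5.6 kcal/mol in electronic energy above the reactant at its lowest located minimum at B3LYP/def2-SVP//B3LYP-D3(BJ)/def2-SVP in the gas phase. The third single point carries a barrier of 2.8 kcal/mol in electronic energy above the reactant at its lowest located minimum at B3LYP-D3(BJ)/def2-TZVP//B3LYP-D3(BJ)/def2-SVP in the gas phase. The last of them carries a barrier of 3.5 kcal/mol in electronic energy above the reactant at its lowest located minimum at M06-2X/def2-TZVP//B3LYP-D3(BJ)/def2-SVP in the gas phase.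

Now the reaction energies, with the levels in the same order. The geometry's own level has a reaction energy of -55.3 kcal/mol in electronic energy between the reactant and the product, each at its lowest located minimum at B3LYP-D3(BJ)/def2-SVP in the gas phase. The single points give a reaction energy of -53.4 kcal/mol in electronic energy between the reactant and the product, each at its lowest located minimum at B3LYP/6-31G(d)//B3LYP-D3(BJ)/def2-SVP in the gas phase and a reaction energy of -51.8 kcal/mol in electronic energy between the reactant and the product, each at its lowest located minimum at B3LYP/def2-SVP//B3LYP-D3(BJ)/def2-SVP in the gas phase. After them stand a reaction energy of -53.2 kcal/mol in electronic energy between the reactant and the product, each at its lowest located minimum at B3LYP-D3(BJ)/def2-TZVP//B3LYP-D3(BJ)/def2-SVP in the gas phase and a reaction energy of -58.4 kcal/mol in electronic energy between the reactant and the product, each at its lowest located minimum at M06-2X/def2-TZVP//B3LYP-D3(BJ)/def2-SVP in the gas phase.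

Set each barrier against the geometry's own level, again in the same order. Going from B3LYP-D3(BJ)/def2-SVP to B3LYP/6-31G(d)//B3LYP-D3(BJ)/def2-SVP, in electronic energy in the gas phase, raises the barrier, counted from the reactant at its lowest located minimum, by 1.6 kcal/mol. For the dispersion term on this saddle point, at B3LYP-D3(BJ)/def2-SVP, in electronic energy, the D3(BJ) dispersion term lowers the barrier, counted from the reactant at its lowest located minimum, by 2.6 kcal/mol. Going from B3LYP-D3(BJ)/def2-SVP to B3LYP-D3(BJ)/def2-TZVP//B3LYP-D3(BJ)/def2-SVP, in electronic energy in the gas phase, moves the barrier, counted from the reactant at its lowest located minimum, by 0.2 kcal/mol: the two values count as about the same. Finally, going from B3LYP-D3(BJ)/def2-SVP to M06-2X/def2-TZVP//B3LYP-D3(BJ)/def2-SVP, in electronic energy in the gas phase, moves the barrier, counted from the reactant at its lowest located minimum, by 0.5 kcal/mol: the two values count as about the same.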